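`C=C[C:8]#[N+:3][O-:9].C[C@H](Br)[CH:7]=[O:1]`

The carbon C8 of `C=C[C:8]#[N+:3][O-:9]` carries a vinyl group, with a formal positive charge on N3 and a formal negative charge on O9. The aldehyde carbon C7 of `C[C@H](Br)[CH:7]=[O:1]` bears one hydrogen and a neighbouring carbon that carries bromine and a methyl group. The product as drawn is `C=C[C:8]1=[N:3][O:9][C@H:7]([C@H](C)Br)[O:1]1`.

As drawn, from left to right, this step is a 1,3-dipolar cycloaddition of a nitrile oxide to a carbonyl group.

The nitrile oxide is an open chain of C8, N3 and O9, with C8-N3 drawn as a triple bond and N3-O9 as a single bond. In the aldehyde, O1 is doubly bonded to C7. The product is one neutral molecule with a five-membered ring of C8, N3, O9, C7 and O1. Two bonds form: C8-O1 joins the nitrile oxide carbon to the aldehyde oxygen, and O9-C7 joins the nitrile oxide oxygen to the aldehyde carbon. No bond breaks as drawn. O1-C7 drops to a single bond. C8-N3 is drawn as a double bond on the product side, where N3 and O9 carry no formal charge. C7 is a new stereocentre, bearing a hydrogen, O1, O9 and the bromine-bearing carbon.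

The two levels differ in how the energy is computed, not in the structures: the geometries are those of B3LYP-D3(BJ)/def2-SVP; the energies are electronic, in the gas phase; a reaction energy is the difference between the separate, relaxed molecules of the two sides. From B3LYP/def2-SVP to B3LYP-D3(BJ)/def2-SVP this step's reaction energy goes from -29.5 kcal/mol to -35.2 kcal/mol; the shift is -5.7 kcal/mol. Among the 73 steps counted for this class, the shift has a median of -5.1 kcal/mol, eight of ten from -5.7 kcal/mol to -4.2 kcal/mol; this step is among those counted and lies at the lower end of that span. On a further step of the class, its reaction energy at B3LYP/def2-SVP less 5.1 kcal/mol stands for the one at B3LYP-D3(BJ)/def2-SVP, allowing 0.9 kcal/mol (how far that span reaches from its median); the margin tells how well the one level can stand in for the other in this class, not how accurate either is. Worked on this step, -29.5 kcal/mol less 5.1 kcal/mol makes -34.6 kcal/mol, where B3LYP-D3(BJ)/def2-SVP gives -35.2 kcal/mol; the two values lie 0.6 kcal/mol apart, inside the margin. On the same geometries the more reliable ωB97M-V/def2-TZVP gives this step a reaction energy of -43.2 kcal/mol.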